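In the reaction `C[O:3][CH2:7][C@H:1](N)[N:5](C)N>>C[O:3][C@H:1](N)[CH2:7][N:5](C)N`, a methoxy group sits on the methylene carbon C7, and the neighbouring carbon C1 carries the nitrogen N5, which in turn bears a methyl group and an amino group. Sorted by what happens to the bonds, this step stands with steps that start from one molecule, from two public data sets, recomputed at one level, in which likewise a carbon-nitrogen bond forms, a carbon-oxygen bond forms, a carbon-nitrogen bond breaks and a carbon-oxygen bond breaks. The sorting looks at the changing bonds and at which of them share an atom, at nothing beyond in the molecule; the members hold up to 9 non-hydrogen atoms. The reactant is an open chain of eight non-hydrogen atoms, with no ring and no formal charge as drawn. C1 is a stereocentre: it holds one hydrogen, an amino group, N5 and C7, so two nitrogen atoms stand on this one carbon. C7 holds two hydrogens, O3 and C1. O3 is an ether oxygen between a methyl carbon and C7. N5 has three neighbours, namely C1, a methyl carbon and the nitrogen of its amino group, so the chain contains a nitrogen-nitrogen bond. Both sides of the reaction hold the same atoms, so the step is an isomerisation. C7-O3 breaks and C1-N5 breaks. C1-O3 forms and C7-N5 forms. At the saddle point the reacting atoms C1, O3, C7 and N5 form a ring of four atoms. In the product `C[O:3][C@H:1](N)[CH2:7][N:5](C)N`, C1 now bears the methoxy group beside its amino group, and the methylene carbon C7 now bears N5 with that nitrogen's methyl and amino groups. In this class one molecule passes through the saddle point; level, geometries and harmonic frequencies: B3LYP-D3(BJ)/def2-SVP; an ideal gas, 298.15 K, 1 atm; barriers count from the minimum at the reactant end of the path. To the electronic barrier are added the changes in zero-point energy and thermal enthalpy and the entropy term, which is minus the temperature times the change in entropy. This step's barrier is 78.2 kcal/mol in electronic energy and 71.7 kcal/mol in free energy: a correction of -6.5 kcal/mol. Four in five of 104 counted steps of the class show a correction from -5.5 kcal/mol to -2.4 kcal/mol, median -4.1 kcal/mol; this step's correction lies under that range. To estimate a further step of this class, take 4.1 kcal/mol off its electronic barrier and expect to be within 1.7 kcal/mol, as for at least four in five counted steps. Here: 74.1 kcal/mol with the median correction, 71.7 kcal/mol by the calculation: 2.4 kcal/mol apart, outside the margin.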